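`CO[c:1]1o[cH:2][cH:6][cH:8]1.c1cc(C[CH:3]=[O:5])ccn1`

A methoxy group sits on C1 of the five-membered furan ring, next to the ring oxygen, while C2, on the other side of that oxygen, carries only hydrogen. C3 is an aldehyde carbon, bonded to O5 and to a methylene group that leads to a pyridine ring. The reaction as drawn is `CO[c:1]1o[cH:2][cH:6][cH:8]1.c1cc(C[CH:3]=[O:5])ccn1>>CO[C@@:1]12O[C@@H:2]([CH:6]=[CH:8]1)[C@@H:3](Cc1ccncc1)[O:5]2`.

The step drawn here, read from left to right, is a hetero-Diels-Alder reaction of a diene with a heterodienophile.

What changes in the drawing? Two bonds form: C2-C3 and C1-O5. C3-O5 drops to a single bond, C2-C6 and C8-C1 drop to single bonds, and C6-C8 rises to a double bond. C1 ends up with three oxygens around it. At the transition state the reacting atoms form a ring of six atoms, in the endo shape.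

What should such a step cost? The forecaster reasoned that the carbonyl group of an aldehyde was a weak partner and that the furan had to give up the stabilisation of its ring. It expected the methoxy group and the polar character of the transition state to lower the barrier somewhat.

And where should it end? The forecaster reasoned that the strong carbonyl pi bond, the lost ring stabilisation and the bridged product would all cost energy. It expected the oxygens on C1 to give some of this back, and it expected the product to lie below the separated reactants.

How high is the climb? Here the level is ωB97M-V/def2-TZVP//B3LYP-D3(BJ)/def2-SVP in the gas phase, energies are told in electronic energy and a barrier is measured from the separated molecules, save where something else is named. For this saddle point the calculation has a barrier of 12.8 kcal/mol above the separated molecules, in electronic energy at ωB97M-V/def2-TZVP//B3LYP-D3(BJ)/def2-SVP in the gas phase. The blind forecast of 25.0 kcal/mol for the barrier in electronic energy above the separated molecules at ωB97M-V/def2-TZVP//B3LYP-D3(BJ)/def2-SVP in the gas phase was 12.2 kcal/mol too high.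

That value starts from the separated molecules. What if the count starts from the complex that the two partners form? The climb then comes to a barrier of 17.6 kcal/mol above the complex of the two partners, in electronic energy at ωB97M-V/def2-TZVP//B3LYP-D3(BJ)/def2-SVP in the gas phase. Counted from the complex of the two partners the barrier in electronic energy at B3LYP-D3(BJ)/def2-SVP in the gas phase is 7.6 kcal/mol higher than counted from the separated molecules. One caution: in a basis of this size each partner borrows the other's basis functions once the two are close, which lowers the complex and the transition state by a few kcal/mol against the separated molecules (basis-set superposition).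

The geometries can stay while the energy method changes. What does each method give? The barrier in electronic energy above the separated molecules in the gas phase, always with the saddle point and the minima on both sides as optimised at B3LYP-D3(BJ)/def2-SVP, comes to 10.4 kcal/mol at B3LYP-D3(BJ)/def2-SVP, 8.9 kcal/mol at B3LYP-D3(BJ)/6-31G(d), 10.2 kcal/mol at PBE0-D3(BJ)/def2-TZVP and 12.8 kcal/mol at ωB97M-V/def2-TZVP. Taken one at a time, set against B3LYP-D3(BJ)/def2-SVP, B3LYP-D3(BJ)/6-31G(d)//B3LYP-D3(BJ)/def2-SVP lowers the barrier, counted from the separated molecules, by 1.5 kcal/mol; both barriers are in electronic energy in the gas phase. The other comparison runs the same way: set against B3LYP-D3(BJ)/def2-SVP, PBE0-D3(BJ)/def2-TZVP//B3LYP-D3(BJ)/def2-SVP moves the barrier, counted from the separated molecules, by 0.2 kcal/mol: the two values count as about the same; both barriers are in electronic energy in the gas phase.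

The last variation is the medium around the molecules. The barrier, counted from the separated molecules, rises by 1.4 kcal/mol on the way from the gas phase into a conductor-like polarizable continuum model of acetonitrile, at B3LYP-D3(BJ)/def2-SVP, in electronic energy, and the barrier, counted from the separated molecules, rises by 1.7 kcal/mol on the way from the gas phase into the SMD (solvation model based on density) continuum model of acetonitrile, at B3LYP-D3(BJ)/def2-SVP, in electronic energy. Moving to the other solvent, the barrier, counted from the separated molecules, moves by 0.8 kcal/mol on the way from the gas phase into a conductor-like polarizable continuum model of toluene, at B3LYP-D3(BJ)/def2-SVP, in electronic energy: the two values count as about the same, and the barrier, counted from the separated molecules, rises by 1.3 kcal/mol on the way from the gas phase into the SMD (solvation model based on density) continuum model of toluene, at B3LYP-D3(BJ)/def2-SVP, in electronic energy.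

Where does the step lead? The calculation reaches a reaction energy of -7.5 kcal/mol between the separate, relaxed molecules of the two sides, in electronic energy at ωB97M-V/def2-TZVP//B3LYP-D3(BJ)/def2-SVP in the gas phase. The blind forecast of -7.0 kcal/mol for the reaction energy in electronic energy between the separate, relaxed molecules of the two sides at ωB97M-V/def2-TZVP//B3LYP-D3(BJ)/def2-SVP in the gas phase was 0.5 kcal/mol too high, which counts as a hit. The path has a reaction energy of -2.7 kcal/mol between the minima at the two ends of the path, in electronic energy at ωB97M-V/def2-TZVP//B3LYP-D3(BJ)/def2-SVP in the gas phase. A further value is a reaction energy of 4.4 kcal/mol between the minima at the two ends of the path, in electronic energy at B3LYP-D3(BJ)/def2-SVP in the gas phase.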